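A: How high is the barrier for carrying the two joined rings of this molecule past each other?

B: Begin with the drawing. `[CH3:4][n:6]1nc[c:7]([F:2])[c:3]1-[c:8]1[c:5](ccc(NC(Nc2ccc(F)c(c2)F)=O)[cH:9]1)[O:10]C`

A: Where do the numbers for this path come from?

B: The origin of both geometries and energies is a neural network potential named OrbMol v2.

A: Then let me read the structure first. A benzene ring at C8 is bonded to a pyrazole ring at C3. That benzene ring also carries a urea arm, and the arm ends in a difluorophenyl ring. In the pyrazole ring, N6 is bonded to C3 and to a second ring nitrogen, and C7 completes the other side of C3.

B: What happens here is the passage of two joined aromatic rings through one plane.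

A: What stands on the atoms flanking the C8-C3 bond?

B: Of the four atoms beside the axis, C9 bears a hydrogen, C5 bears a methoxy group, N6 bears a methyl group and C7 bears a fluorine.

A: Which of those neighbours meet during the turn?

B: Going through the plane brings C5 past N6 and C9 past C7. The passage with C5 facing C7 was not computed.

A: How far must the rings turn to get through?

B: The angle between the two ring planes goes from about 55° in the form it leaves to 0° at the transition state and to about 55° in the form it reaches. The torsion angle C5-C8-C3-C7 is 180° in the transition state.

A: Does the bond between the rings stretch on the way?

B: C8-C3 is 1.47 Å in the form it leaves, 1.49 Å at the saddle and 1.47 Å in the form it reaches.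

A: And does the benzene ring bend its exocyclic bond at C8?

B: At the saddle point the angle C9-C8-C3 comes to 116°; it is 119° in the form it leaves and 119° in the form it reaches.

A: When C5 goes past N6, how near do the methoxy oxygen O10 and the methyl hydrogen H4 come?

B: Where C5 passes N6, the nearest approach is O10···H4 at 2.35 Å.

A: And on the other edge, how near do H9 and F2 come?

B: At the transition state, where C9 meets C7, H9···F2 is down to 1.97 Å.

A: Now back to my first question: how high is it?

B: The zero is the starting minimum, in gas-phase electronic energy. The path climbs to a saddle point 10.3 kcal/mol above the start. The barrier belongs to a single starting conformer.

A: The drawing gives both ends alike, but do their energies differ?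

B: End minus start is 0.2 kcal/mol, too little to call one the lower.

A: And what stands behind the method that gave us these energies?

B: The potential approximates ωB97M-V with def2-TZVPD.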